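Look at the reactant first, `CC/[CH:6]=[CH:4]/[CH2:7][O:3][CH:8]=[CH2:5]`, and see what sits on the reacting atoms. O3 is an ether oxygen. On one side it carries a vinyl group, C8 with the terminal methylene C5. On the other side it carries the methylene C7, and C7 is joined to the alkene carbon C4. C4 is double-bonded to C6, and C6 bears an ethyl group. Now the product, `CC[C@@H:6]([CH2:5][CH:8]=[O:3])[CH:4]=[CH2:7]`. What must happen to get there? C5-C6 forms and O3-C7 breaks. C8-O3 rises to a double bond, and C7-C4 rises to a double bond as well. C5-C8 drops to a single bond, and so does C4-C6. You end with an aldehyde at C8, a vinyl group made of C4 and C7, and a stereocentre at C6. The reacting atoms form a ring of six atoms at the transition state, and its shape is a chair.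

What would you expect with no computer at hand? A forecaster who saw only the structures reasoned that this is one pericyclic event through one saddle point, so that the path should show no intermediate and no second stage. The forecaster thought that the developing carbonyl group and the weaker carbon-oxygen bond should keep the barrier moderate, and it reasoned that the ethyl group would add something to it. The forecaster expected the breaking of the ether bond to change before the new carbon-carbon bond along the path. The forecaster argued that turning an enol ether into a carbonyl compound should release energy, so that the transition state should lie early.

Now walk the path. Two conventions come beforehand. For the energies, the level is B3LYP-D3(BJ)/def2-SVP in the gas phase and the energies are given in electronic energy, unless something else is named; a barrier is counted from the minimum at the reactant end of the path. For the bonds, charges are IAO charges and bond orders are Wiberg bond orders in the IAO basis.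

Where is the top, and where do the two sigma bonds stand there? Keep your eye on the ether bond and on the gap between the two carbon termini: 42% into the stretch of the path in which the bonds change, the electronic energy at B3LYP-D3(BJ)/def2-SVP in the gas phase stands at 26.3 kcal/mol above the minimum at the reactant end of the path; C5-C6 is 2.35 Å long (bond order 0.31), O3-C7 is 1.94 Å long (0.42). Read as a barrier, this top amounts to a barrier of 26.3 kcal/mol in electronic energy above the minimum at the reactant end of the path at B3LYP-D3(BJ)/def2-SVP in the gas phase. On the same geometry the second method yields a barrier of 31.5 kcal/mol in electronic energy above the minimum at the reactant end of the path at ωB97M-V/def2-TZVP//B3LYP-D3(BJ)/def2-SVP in the gas phase. As for the height, the blind forecast of 29.0 kcal/mol for the barrier in electronic energy above the minimum at the reactant end of the path at B3LYP-D3(BJ)/def2-SVP in the gas phase came out 2.7 kcal/mol too high.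

How does this top sit among the bond changes? The blind forecast that the transition state would be early does not hold: judged by how far the bond changes have come, the transition state is central.

Go on toward the product end, and look again at the same two distances. In the calculation, 76% into the stretch of the path in which the bonds change, the electronic energy at B3LYP-D3(BJ)/def2-SVP in the gas phase stands at 12.8 kcal/mol above the minimum at the reactant end of the path; C5-C6 is 1.94 Å long (bond order 0.73), O3-C7 is 2.28 Å long (0.10).

Which of the two bonds goes ahead of the other? O3-C7 reaches half of its change at 38% of the stretch of the path in which the bonds change, and C5-C6 reaches half of its change at 56% of that stretch. On the sequence itself, the blind forecast that O3-C7 would change before C5-C6 along the path has the numbers leaning in its favour: they put O3-C7 ahead, though not by enough on every measure for a firm call.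

That leaves the profile as a whole. The forecast that the path would run in one stage holds: the path runs in one stage.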